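Groups at the reacting atoms, read off `[N-:4]=[N+:7]=[O:3].Fc1cc(F)cc(C[C:5]#[CH:1])c1>>Fc1cc(F)cc(C[c:5]2[o:3][n:7][n:4][cH:1]2)c1`: on the alkyne, C1 carries a lone hydrogen and C5 carries a methylene group tied to a phenyl ring with two fluorines, both meta to that methylene; on the other molecule, `[N-:4]=[N+:7]=[O:3]`, the two ends N4 and O3 carry nothing beyond the central N7. The step drawn here, read from left to right, is a 1,3-dipolar cycloaddition of nitrous oxide to an alkyne.

Note to self, left side first, two molecules. `[N-:4]=[N+:7]=[O:3]` is an open chain of three atoms, drawn with a negative charge on N4, a positive charge on N7, and double bonds for N7-N4 and O3-N7. `Fc1cc(F)cc(C[C:5]#[CH:1])c1` is a terminal alkyne, and C5-C1 is its triple bond. The right side is one molecule, `Fc1cc(F)cc(C[c:5]2[o:3][n:7][n:4][cH:1]2)c1`, and its new feature is a five-membered ring holding one oxygen, two nitrogens and two carbons. Going round it once: O3 sits between C5 and N7, and N4 sits between N7 and C1. The new bonds are O3-C5 and N4-C1, so the oxygen lands on the carbon with the methylene group and N4 on the carbon with the hydrogen. O3-N7 drops to a single bond, and C5-C1 to a double bond. The drawn charges are gone too, and the product carries none.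

The two levels differ in how the energy is computed, not in the structures: the geometries are those of B3LYP-D3(BJ)/def2-SVP; by reaction energy is meant the difference between the separate, relaxed molecules of the two sides; the comparison is of electronic energies in the gas phase. This step's reaction energy is -42.2 kcal/mol at M06-2X/def2-TZVP and -45.8 kcal/mol at ωB97M-V/def2-TZVP: a shift of -3.6 kcal/mol. Within the class, over 56 counted steps, the median shift is -3.4 kcal/mol, with eight of ten between -3.9 kcal/mol and -3.1 kcal/mol; among those counted, this step lies inside that span. On a further step of the class, the estimate of the reaction energy at ωB97M-V/def2-TZVP is the value at M06-2X/def2-TZVP less 3.4 kcal/mol, usually to within 0.5 kcal/mol, that span's farthest reach from its median; that margin is on the change of level alone. For this step the rule yields -42.2 kcal/mol less 3.4 kcal/mol, that is -45.6 kcal/mol; the calculation at ωB97M-V/def2-TZVP has -45.8 kcal/mol; the two values lie 0.2 kcal/mol apart, inside the margin.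

How often such an estimate holds was counted on some computed cases of the class; for further cases it may hold less often.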